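Let us begin at the reactant end of the path, before any bond has started to change, with the reaction as drawn: `CO[C:7](C)=[C:9]=O.C1CC1[CH:6]=[O:1]>>CO[C@@:7]1(C)[C:9](=O)[O:1][C@@H:6]1C1CC1`. The step drawn here, read from left to right, is a [2+2] cycloaddition of a ketene with a carbonyl compound to a beta-lactone.

What do you have on the left? Two molecules. One is the ketene, a chain of three atoms joined by two double bonds: C7, then C9, then an oxygen. The other is an aldehyde, whose carbonyl group is C6 doubly bonded to O1.

Now look at what the reacting atoms carry. What sits on C7? A methoxy group and a methyl group, and these fill its remaining valences, so C7 has no hydrogen. What sits on C9? Its own oxygen on one side and C7 on the other. Turn to the aldehyde. It carries a cyclopropyl group, a ring of three carbons. That group sits on C6, beside one hydrogen. And O1? It is bonded to C6 and to nothing else.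

Which bonds change? Two bonds form. C7-C6 is a new bond between the substituted end of the ketene and the aldehyde carbon. C9-O1 is a new bond between the middle carbon of the ketene and the aldehyde oxygen. Now take the double bonds. C7-C9 drops to a single bond, and C6-O1 drops to a single bond. Does anything come apart? No bond is lost in this step: every atom of both molecules ends up in the one product.

Now walk through the right-hand side. The product holds a four-membered ring of three carbons and one oxygen. Go round it: C7 is bonded to C9, C9 to O1, O1 to C6, and C6 back to C7. C9 keeps its own oxygen as a carbonyl group outside that ring. C7 still carries the methoxy and methyl groups, and C6 still carries the hydrogen and the cyclopropyl group. The product is drawn with a defined configuration at C7 and at C6, each of which now has four different neighbours.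

Counted from the complex of the two partners, the energies are electronic, at B3LYP-D3(BJ)/def2-SVP in the gas phase; how far a bond has come is measured by the share made of its change in Wiberg bond order from end to end of the path. 24.8 kcal/mol is the barrier, -31.2 kcal/mol the reaction energy. At the saddle point C7-C6 measures 2.46 Å (bond order 0.24) and C9-O1 measures 1.65 Å (bond order 0.54). There the two forming bonds have come 38% of their way on the mean; in its class, 342 steps computed alike, the median is 34% and eight of ten lie between 29% and 41%: this step lies inside that span. Cut in two at their median reaction energy, -30.7 kcal/mol, these steps part so: the more downhill half has its saddle points at a median of 32%, the other half at 36%: 4 points apart, the more downhill half the less far along, but step by step the tie is weak (a correlation of +0.33 between reaction energy and progress; under +0.50): in this class the two halves do not part clearly; this step is of the more downhill half. From class to class: of the 87 classes computed alike, the third whose median reaction energies are the most downhill (-107.9 kcal/mol to -31.5 kcal/mol) has its classes' saddle points at a median of 27%, the middle third 39%, the third at the uphill end (-9.5 kcal/mol to +39.7 kcal/mol) 51%; this step's class, at -30.7 kcal/mol, is of the middle third; for related steps textbooks know this direction, the more downhill the earlier the saddle point, as the Hammond postulate. Within 7 points of the median of this step's class: there lie eight of ten or more of its steps, and so much a next step of the class has to allow for.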